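`C=C[C:1]#[N+:8][O-:6].FC(F)(F)/[N:2]=[CH:7]/c1ccccc1`

How high is the barrier of this step, and how much does that number depend on the level of theory?

Good question, and the place to begin is the ring of reacting atoms at the saddle point: five atoms, running C1, N2, C7, O6, N8. This is the reaction they belong to: `C=C[C:1]#[N+:8][O-:6].FC(F)(F)/[N:2]=[CH:7]/c1ccccc1>>C=C[C:1]1=[N:8][O:6][C@H:7](c2ccccc2)[N:2]1C(F)(F)F`. The step drawn here, read from left to right, is a 1,3-dipolar cycloaddition of a nitrile oxide to an imine.

Look at the left side. In the first molecule C1 carries a vinyl group and is triple-bonded to N8, which holds a formal positive charge. N8 is bonded to O6, which holds a formal negative charge. In the second molecule N2 carries the trifluoromethyl group and is double-bonded to C7, and C7 carries the phenyl ring and one hydrogen. Across the arrow, C1-N2 forms and O6-C7 forms. N2-C7 drops to a single bond, and C1-N8 is drawn as a double bond on the right. The drawn product has a closed ring of five atoms, with the vinyl group still on C1.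

The saddle point and the minima on both sides were optimised at B3LYP-D3(BJ)/def2-SVP, in gas phase. The other two levels are single points on those geometries. What does a change of level do to the barrier of this one saddle point? And how high is that barrier at each level?

Energies are given in electronic energy at B3LYP-D3(BJ)/def2-SVP in the gas phase, unless something else is named, and a barrier is counted from the separated molecules. Take B3LYP/6-31G(d) to begin with. In electronic energy in the gas phase, the change from B3LYP-D3(BJ)/def2-SVP to B3LYP/6-31G(d)//B3LYP-D3(BJ)/def2-SVP raises the barrier, counted from the separated molecules, by 7.2 kcal/mol. Next comes M06-2X/def2-TZVP. In electronic energy in the gas phase, the change from B3LYP-D3(BJ)/def2-SVP to M06-2X/def2-TZVP//B3LYP-D3(BJ)/def2-SVP raises the barrier, counted from the separated molecules, by 7.7 kcal/mol.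

Now the barriers themselves, in the same order of levels, with the geometry's own level at the head. With the saddle point and the minima on both sides kept as optimised at B3LYP-D3(BJ)/def2-SVP, the barrier in electronic energy above the separated molecules in the gas phase comes to 7.2 kcal/mol at B3LYP-D3(BJ)/def2-SVP, 14.4 kcal/mol at B3LYP/6-31G(d) and 14.8 kcal/mol at M06-2X/def2-TZVP.

The other end of the path has its own question: what energy lies between the two relaxed sides of the arrow at each level? The step comes with a -31.5 kcal/mol reaction energy in electronic energy between the separate, relaxed molecules of the two sides at B3LYP-D3(BJ)/def2-SVP in the gas phase. Beside it stands a -25.8 kcal/mol reaction energy in electronic energy between the separate, relaxed molecules of the two sides at B3LYP/6-31G(d)//B3LYP-D3(BJ)/def2-SVP in the gas phase. The third figure for the step is a -34.1 kcal/mol reaction energy in electronic energy between the separate, relaxed molecules of the two sides at M06-2X/def2-TZVP//B3LYP-D3(BJ)/def2-SVP in the gas phase.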